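`CC[N:1]=[N+:5]=[N-:2].COC(=O)CC[C:7]#[CH:3]>>CC[n:1]1[n:5][n:2][c:7](CCC(=O)OC)[cH:3]1`

`CC[N:1]=[N+:5]=[N-:2].CCOC(=O)C[C:7]#[CH:3]>>CCOC(=O)C[c:7]1[n:2][n:5][n:1](CC)[cH:3]1`

Each of the two reactions drawn here, read from left to right, is a 1,3-dipolar cycloaddition of an azide to an alkyne.

The single change between the two structures lies in the alkyne, on the methylene carbon attached to C7: the (methoxycarbonyl)methyl member carries a (methoxycarbonyl)methyl group there, the ethoxycarbonyl member an ethoxycarbonyl group. Each of these groups holds an ester, a methyl ester in the one and an ethyl ester in the other. The partner is ethyl azide in both members, an unbranched chain of three nitrogen atoms with the ethyl group on N1, the central N5 and the terminal N2. Each alkyne is terminal: C3 bears hydrogen and C7 bears the side chain. Two bonds form, N1-C3 and N2-C7, and no bond breaks; N1-N5, N5-N2 and C3-C7 remain as ring bonds. The changed group stands on neither C3 nor C7 but on a neighbour of C7: the methylene carbon between it and C7 is common to both members. Each product is a five-membered triazole ring, running N1, N5, N2, C7, C3, with the ethyl group on N1 and hydrogen on C3. On C7 the product of the (methoxycarbonyl)methyl member has two methylene units leading to the ester carbon, and the product of the ethoxycarbonyl member has one.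

A gap is called only where it is larger than 1.0 kcal/mol; the barriers are told in electronic energy, all of them at B3LYP-D3(BJ)/def2-SVP; for either member a barrier is the height above the separated molecules; the geometries come from the gas phase for both media. In the gas phase, the (methoxycarbonyl)methyl member has a barrier of 12.8 kcal/mol and the ethoxycarbonyl member one of 13.9 kcal/mol: the two lie 1.1 kcal/mol apart, and the (methoxycarbonyl)methyl member has the lower barrier. The barriers in a conductor-like polarizable continuum model of toluene are 14.4 kcal/mol for the (methoxycarbonyl)methyl member and 15.3 kcal/mol for the ethoxycarbonyl member; at 0.9 kcal/mol apart the two are too close to call. From the gas phase to the conductor-like model of toluene the (methoxycarbonyl)methyl member's barrier moves by +1.6 kcal/mol and the ethoxycarbonyl member's by +1.4 kcal/mol; taken as the ethoxycarbonyl member's barrier less the (methoxycarbonyl)methyl member's, the gap is +1.1 kcal/mol in the gas phase and +0.9 kcal/mol in the conductor-like model of toluene, a move of 0.2 kcal/mol. With 420 pairs of 327 reactions of this class counted, barriers move by 1.2 kcal/mol in the median, gaps by 0.2 kcal/mol, each taken without its sign; in eight of ten pairs the gap moves by 0.5 kcal/mol at most; where the gap is called in the gas phase, in 226 pairs, the order holds in the conductor-like model of toluene in 201, turns in none and is too close to call in 25; the count holds this pair too. Turning to a further pair of the class, the gap in the conductor-like model of toluene is usually found within 0.5 kcal/mol of the gap in the gas phase; a single barrier is another matter: its median move, 1.2 kcal/mol, is at least twice the gap's, 0.2 kcal/mol; how true the continuum model is lies outside these numbers. Worked on this pair: a move of 0.2 kcal/mol, within the 0.5 kcal/mol that eight of ten keep; the (methoxycarbonyl)methyl member has the lower barrier in the gas phase; in the conductor-like model of toluene the two are too close to call.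

How often such an estimate holds was counted on some computed cases of the class; for further cases it may hold less often.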